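`C1CC1[C@@H:7]([CH2:2][CH:9]=[CH2:4])[CH:5]=[CH2:1]>>C1CC1/[CH:7]=[CH:5]\[CH2:1][CH2:4][CH:9]=[CH2:2]` is the cyclopropyl member, and `FC(F)(F)[C@@H:7]([CH2:2][CH:9]=[CH2:4])[CH:5]=[CH2:1]>>FC(F)(F)/[CH:7]=[CH:5]\[CH2:1][CH2:4][CH:9]=[CH2:2]` is the trifluoromethyl member. The two reactions shown share their class: either one, taken from left to right as drawn, is a Cope rearrangement.

Both reactions rearrange one labelled set of six carbon atoms, C1, C5, C7, C2, C9 and C4, with no atom gained or lost between the two sides. On the left-hand side, C7 is a stereocentre with one hydrogen; it carries a vinyl group made of C5 and C1, and C2 is a methylene carbon that links C7 to C9, with C9 and C4 forming a terminal alkene. On the right-hand side, the open chain runs C7, C5, C1, C4, C9, C2, with C1 and C4 as adjacent methylene carbons and C2 as a methylene end. The right-hand side has the new bond C4-C1, and C2-C7 is lost. C7-C5 and C9-C2 each rise to a double bond, while C4-C9 and C5-C1 each drop to a single bond. The one group that is changed is the cyclopropyl ring in the cyclopropyl member and the trifluoromethyl group in the trifluoromethyl member. On both sides it sits on C7, an atom whose bonds change, and the new bond C4-C1 lies further off.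

Lower means further towards the negative; at 1.0 kcal/mol or less apart, two reaction energies are too close to call; reactants and products keep the structures optimised at B3LYP-D3(BJ)/def2-SVP, where their harmonic frequencies are computed as well; a reaction energy is, for both members, the difference between the reactant and the product, each at its lowest located minimum, left-hand side subtracted from right-hand side; the level B3LYP-D3(BJ)/def2-SVP and the gas phase are common to the four reaction energies; a molecule's zero-point-corrected energy takes in, beside the electronic energy, the energy that its harmonic vibrations keep at absolute zero. For the reaction energy in electronic energy the calculation returns -2.5 kcal/mol for the cyclopropyl member and 1.6 kcal/mol for the trifluoromethyl member; the two differ by 4.1 kcal/mol, with the cyclopropyl member the lower. The cyclopropyl member's reaction energy in the zero-point-corrected energy amounts to -2.1 kcal/mol, the trifluoromethyl member's to 1.8 kcal/mol; the difference comes to 3.9 kcal/mol, and the lower value belongs to the cyclopropyl member. The trifluoromethyl member's reaction energy less the cyclopropyl member's equals the energy of an exchange on paper, in which the trifluoromethyl member's reaction runs forwards and the cyclopropyl member's backwards. The step from electronic energy to the zero-point-corrected energy changes the reaction energy of the cyclopropyl member by +0.4 kcal/mol and that of the trifluoromethyl member by +0.2 kcal/mol; the difference between the two changes by 0.2 kcal/mol, from +4.1 kcal/mol to +3.9 kcal/mol. From 172 reactions of this class 218 pairs were formed and counted: one reaction energy shifts by 0.4 kcal/mol and a pair's difference by 0.2 kcal/mol (median sizes); in eight pairs out of ten the difference changes by 0.4 kcal/mol at most; of 157 pairs with a lower member in electronic energy, that member is still the lower in the zero-point-corrected energy in 149, the other one in none, and the call is too close in 8; that count includes this pair. For a pair of the class that was not counted, the difference in the zero-point-corrected energy can be put equal to the one in electronic energy, a rule that is off by 0.4 kcal/mol or less eight times out of ten; of the 157 ranked pairs the ranking survives in 149; single reaction energies are shifted at least twice as much, 0.4 kcal/mol against 0.2 kcal/mol in the median; agreement between the two settings is counted; the accuracy of the harmonic treatment is a separate matter. The rule, applied to this pair, misses by 0.2 kcal/mol, within the 0.4 kcal/mol allowed; the ranking is the same both times: the cyclopropyl member lies lower in electronic energy and in the zero-point-corrected energy.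

How often such an estimate holds was counted on some computed cases of the class; for further cases it may hold less often.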